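What sits on the reacting atoms? The ylide `C=C/[CH:6]=[N+:5](\C)[CH2-:8]` has a vinyl group on C6 and a methyl group on N5, and its other end, C8, is a bare methylene. The alkyne `CC(C)[C:1]#[CH:9]` has an isopropyl group on C1 and a lone hydrogen on C9.

Which bonds must form? Two, and either alkyne carbon can meet either ylide end. The path named substituted carbon at unsubstituted carbon is drawn as `C=C/[CH:6]=[N+:5](\C)[CH2-:8].CC(C)[C:1]#[CH:9]>>C=C[C@@H:6]1[N:5](C)[CH2:8][C:1](C(C)C)=[CH:9]1`. Here C6-C9 forms and C8-C1 forms, and the product is `C=C[C@H:6]1[CH:9]=[C:1](C(C)C)[CH2:8][N:5]1C`. The path named substituted carbon at substituted carbon joins the same molecules the other way round: C6-C1 forms and C8-C9 forms, and the product is `C=C[C@@H:6]1[C:1](C(C)C)=[CH:9][CH2:8][N:5]1C`. Each product holds a ring of five atoms with N5 in it. On both paths C6-N5 drops to a single bond and C1-C9 drops from a triple to a double bond.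

What could be judged before any calculation? The forecaster reasoned that C8 would be the ylide end with the larger orbital coefficient. It reasoned that the isopropyl group would make the empty orbital of the alkyne larger at C9. The forecaster thought that pairing these two large coefficients would point to the substituted carbon at substituted carbon path, but it judged this pull to be weak. The forecaster expected a contact on that path between the isopropyl group on C1 and the vinyl group on C6. It judged that this contact would outweigh the weak pull. The forecaster expected that the substituted carbon at unsubstituted carbon path would have the lower barrier.

Unless something else is named, barriers are counted from the separated molecules and given in electronic energy, in the gas phase, at ωB97M-V/def2-TZVP//B3LYP-D3(BJ)/def2-SVP. On the two barriers, the blind forecast that the substituted carbon at unsubstituted carbon path would have the lower barrier does not hold: the barrier in electronic energy above the separated molecules at ωB97M-V/def2-TZVP//B3LYP-D3(BJ)/def2-SVP in the gas phase on the substituted carbon at unsubstituted carbon path, 1.0 kcal/mol, and that on the substituted carbon at substituted carbon path, 0.2 kcal/mol, are about the same.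

How wide is the gap, stated on its own? The barrier in electronic energy above the separated molecules at ωB97M-V/def2-TZVP//B3LYP-D3(BJ)/def2-SVP in the gas phase of the substituted carbon at substituted carbon path and that of the substituted carbon at unsubstituted carbon path lie 0.8 kcal/mol apart, which counts as about the same. The substituted carbon at substituted carbon path and the substituted carbon at unsubstituted carbon path lie too close to name a winner.

What do the transition states look like, then? In each, the reacting atoms form a ring of five atoms. Before any bond is judged, the terms need fixing: charges are IAO charges and bond orders are Wiberg bond orders in the IAO basis, at B3LYP-D3(BJ)/def2-SVP. Where does each saddle point stand on its path? The transition state is early in both paths. Where might the two paths part? The two paths are about the same in the mean share of their change in bond order that the two forming bonds have made, the charge on C6 and the charge on C8, all at the transition state.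

Next comes the balance between the two forming bonds on each path. The synchronicity at the transition state of the substituted carbon at unsubstituted carbon path, 0.93, is larger than that at the transition state of the substituted carbon at substituted carbon path, 0.79. And bond by bond, on the path that forms C8-C1? At the transition state of the substituted carbon at unsubstituted carbon path, C8-C1 and C6-C9 are about equally far along.

And what of the products? The first path has a reaction energy of -82.5 kcal/mol in electronic energy between the separate, relaxed molecules of the two sides at ωB97M-V/def2-TZVP//B3LYP-D3(BJ)/def2-SVP in the gas phase on the substituted carbon at unsubstituted carbon path. The other path comes to a reaction energy of -83.5 kcal/mol in electronic energy between the separate, relaxed molecules of the two sides at ωB97M-V/def2-TZVP//B3LYP-D3(BJ)/def2-SVP in the gas phase on the substituted carbon at substituted carbon path.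

One check remains for a sceptic: what do the barriers look like at the level used for the geometries? There, the barrier in electronic energy above the separated molecules at B3LYP-D3(BJ)/def2-SVP in the gas phase on the substituted carbon at unsubstituted carbon path, -0.8 kcal/mol, is higher than that on the substituted carbon at substituted carbon path, -2.2 kcal/mol.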